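Start with the groups on the reacting atoms, and keep the drawing in front of you: `C=C/[CH:7]=[N+:2](/C)[CH2-:1].C[C:8]#[CH:5]>>C=C[C@H:7]1[N:2](C)[CH2:1][C:8](C)=[CH:5]1`. As drawn, from left to right, this step is a 1,3-dipolar cycloaddition of an azomethine ylide to an alkyne. What do you see on the ylide, `C=C/[CH:7]=[N+:2](/C)[CH2-:1]`? Its reacting stretch is three atoms long: C7, N2 and C1. C7 carries one hydrogen and a vinyl group, whose carbon-carbon double bond stands right next to that reacting carbon. N2 carries a methyl group and the positive formal charge, and it is drawn with a double bond to C7. C1 is a methylene end, with two hydrogens and the negative formal charge. And the alkyne, `C[C:8]#[CH:5]`? Its two reacting atoms are the carbons of the triple bond. C8 carries a methyl group, and C5 is the terminal carbon, with one hydrogen.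

Now read the labels across the arrow. Which atoms end up joined? C7-C5 forms, and C1-C8 forms. You can say the same through the groups: the carbon with the vinyl group meets the alkyne carbon with the hydrogen, and the methylene end meets the alkyne carbon with the methyl group. Two bonds form, and no bond breaks. C7-N2 drops to a single bond, and C5-C8 drops to a double bond. N2-C1 is drawn single on both sides of the arrow.

What do you have on the right? The product is `C=C[C@H:7]1[N:2](C)[CH2:1][C:8](C)=[CH:5]1`, a five-membered ring that runs through C7, N2, C1, C8 and C5. N2 still carries its methyl group, and the formal charges drawn on N2 and C1 are gone. C1 is now a ring methylene between N2 and C8. C8 still carries its methyl group, and it shares the ring's double bond with C5, which keeps its hydrogen. C7 holds its hydrogen and the vinyl group, whose double bond stands outside the ring, and it is drawn as a stereocentre with one configuration.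

What lies between these two ends of the path? A saddle point, at which the reacting atoms form a ring of five atoms.

At B3LYP-D3(BJ)/def2-SVP in the gas phase: electronic energies, counted from the complex of the two partners; a bond's progress is the share made of its change in Wiberg bond order between the path's two ends. 6.8 kcal/mol is the barrier, -71.2 kcal/mol the reaction energy. The saddle point in numbers: C7-C5 2.50 Å (bond order 0.21) and C1-C8 2.36 Å (bond order 0.26). There the two forming bonds have come 22% of their way on the mean; in its class, 123 steps computed alike, the median is 21% and eight of ten lie between 15% and 23%: this step lies at the upper edge of that span. Of these steps the half with a reaction energy of -67.2 kcal/mol or under has its saddle points at a median of 19%, the other half at 22%: in this class the bonds have come less far at the saddle points of the more downhill steps; this step is of the more downhill half. Three classes, computed alike and ordered by their median reaction energies, each with that median and, behind it, the median of how far the bonds have come at its saddle points: this step's own class, 123 steps: -67.2 kcal/mol, 21%; 94 steps of the kind a six-electron ring closure of a dienylketene to a cyclohexa-2,4-dienone: -28.2 kcal/mol, 28%; 32 steps of the kind a [2+2] cycloreversion of a cyclobutanone to a ketene and an alkene: +22.7 kcal/mol, 52%.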